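Which bonds change in `O[NH:4][CH2:9]O>>O/[N:4]=[CH:9]/O.[H][H]`, what barrier do two kinds of calculation give for this step, and what allowance does its class call for on a next step? A class here gathers steps in which the same bonds change; in this step a hydrogen-hydrogen bond forms, a carbon-hydrogen bond breaks, a hydrogen-nitrogen bond breaks and a carbon-nitrogen single bond becomes a double bond; its fellow members are steps that start from one molecule, from two public data sets, recomputed here. The sorting looks at the changing bonds and at which of them share an atom, at nothing beyond in the molecule; the members hold up to 8 non-hydrogen atoms.

H4-H9 has to form, C9-H9 and N4-H4 have to break, and C9-N4 rises to a double bond. The reactant `O[NH:4][CH2:9]O` is a neutral open chain of four non-hydrogen atoms: one carbon and one nitrogen joined to each other, with a hydroxyl group on each. Besides N4, C9 carries its hydroxyl group, H9 and one other hydrogen, four single bonds in all. Besides C9, N4 carries its hydroxyl group and H4, three single bonds and no formal charge. H9 and H4 stand on the adjacent atoms C9 and N4. At the saddle point the reacting atoms C9, H9, H4 and N4 form a ring of four atoms. New in the product `O/[CH:9]=[N:4]/O` is the double bond between C9 and N4: C9 now bears a hydroxyl group and one hydrogen, N4 a hydroxyl group alone. H9 and H4 leave as the second product, the hydrogen molecule `[H][H]`.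

Counted from the minimum at the reactant end of the path: electronic energies, gas phase, geometries from B3LYP-D3(BJ)/def2-SVP throughout. From B3LYP-D3(BJ)/def2-SVP to ωB97M-V/def2-TZVP this step's barrier goes from 93.9 kcal/mol to 98.2 kcal/mol: by +4.3 kcal/mol. In its class, 52 steps computed alike, the same change comes to +2.5 kcal/mol in the median and to between 0.0 kcal/mol and +4.2 kcal/mol in eight of ten: this step lies over the upper end of that span. For a next step computed alike expect the barrier at ωB97M-V/def2-TZVP within 2.5 kcal/mol of its barrier at B3LYP-D3(BJ)/def2-SVP plus the class's median: it held in eight of ten or more of these steps. With nothing added this step's barriers at B3LYP-D3(BJ)/def2-SVP and at ωB97M-V/def2-TZVP lie 4.3 kcal/mol apart; the class's median added gives a sum of 96.4 kcal/mol, 1.8 kcal/mol away: within the allowance; the allowance is the longer of the span's two sides from the median, so a step beyond the end nearer the median can still lie within the allowance. This step belongs to the 52 steps counted.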